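The job in `C[C:5]1=[C:8](c2ccc(F)cc2)[CH2:1][O:2][S@@:3](=O)[CH2:9]1>>C[C:5]([C:8](c1ccc(F)cc1)=[CH2:1])=[CH2:9].O=[S:3]=[O:2]` is to break two bonds, C9-S3 and C1-O2. In the drawing, C9-C5 and C8-C1 each rise to a double bond, O2-S3 rises to a double bond, and C5-C8 drops to a single bond.

Read plainly, the reactant `CC1=C(c2ccc(F)cc2)CO[S@@](=O)C1` is a ring of six atoms: C5, C8, C1, O2, S3 and C9. That ring holds a four-carbon chain, C9, C5, C8 and C1, tied at its two ends through S3 and O2. C5 carries a methyl group and C8 the fluorophenyl group, on both sides of the arrow, and neither carbon stands in a bond that breaks. S3 carries a second oxygen outside the ring and is drawn as a stereocentre. On the right of the arrow stand the diene `[CH2:9]=[C:5](C)[C:8](=[CH2:1])c1ccc(F)cc1`, with C9 and C1 as methylene ends, and `O=[S:3]=[O:2]`, in which S3 holds two oxygens. The stereocentre is gone there.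

The step drawn here, read from left to right, is a retro-hetero-Diels-Alder loss of sulfur dioxide from a sultine to a diene.

In the calculation the reacting atoms form a ring of six atoms at the transition state, and its shape is endo. What a synthetic chemist wants from this is the price of taking S3 and its oxygens off the chain. C9 is joined to S3 and C1 to O2, so those are the two ties to follow along the path.

A word on the numbers: what follows is electronic energy at B3LYP-D3(BJ)/def2-SVP in the gas phase wherever nothing else is named, with each barrier counted from the minimum at the reactant end of the path. Likewise, bond orders are Wiberg bond orders in the IAO basis and charges are IAO charges.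

Look at C9-S3 and C1-O2: 1% into the stretch of the path in which the bonds change, the electronic energy at B3LYP-D3(BJ)/def2-SVP in the gas phase stands at 2.4 kcal/mol above the minimum at the reactant end of the path; C9-S3 is 1.96 Å long (bond order 0.75), C1-O2 is 1.48 Å long (0.88).

Where does the transition state lie? The transition state lies at 40% of the stretch of the path in which the bonds change.

What do C9-S3 and C1-O2 look like there? 40% into the stretch of the path in which the bonds change, the electronic energy at B3LYP-D3(BJ)/def2-SVP in the gas phase stands at 15.6 kcal/mol above the minimum at the reactant end of the path; C9-S3 is 2.21 Å long (bond order 0.46), C1-O2 is 2.00 Å long (0.38).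

How high is the price of that climb? The calculation gives a barrier of 15.6 kcal/mol in electronic energy above the minimum at the reactant end of the path at B3LYP-D3(BJ)/def2-SVP in the gas phase. Beside it stands a barrier of 20.1 kcal/mol in electronic energy above the minimum at the reactant end of the path at ωB97M-V/def2-TZVP//B3LYP-D3(BJ)/def2-SVP in the gas phase.

Judged by bond order, how far along is the transition state? The two breaking bonds have made 54% of their change in bond order at the transition state, on average: by that measure (under 40% early, over 60% late) it is central; where it lies on the way, in per cent of the stretch, is another measure. The path has a single stage.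

The pairs C9 and S3, C1 and O2 are the ones to look at once more: 98% into the stretch of the path in which the bonds change, the electronic energy at B3LYP-D3(BJ)/def2-SVP in the gas phase stands at 7.2 kcal/mol above the minimum at the reactant end of the path; C9-S3 is 2.68 Å long (bond order 0.12), C1-O2 is 2.65 Å long (0.05). For the step as a whole, the calculation arrives at a reaction energy of 5.4 kcal/mol in electronic energy between the minima at the two ends of the path at B3LYP-D3(BJ)/def2-SVP in the gas phase.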